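Question: which bonds change in the step `C[C:3](/[CH:1]=[N:5]/c1ccoc1)=[N+:2]=[N-:7]>>C[c:3]1[cH:1][n:5](-c2ccoc2)[n:7][n:2]1`, and what barrier does the step have? C3 carries a methyl group and the diazo group, whose central nitrogen N2 bears the positive formal charge and whose terminal nitrogen N7 bears the negative one. C3 is also bonded to C1, a carbon with one hydrogen, and C1 is double-bonded to N5. N5 bears a furan ring, joined through a ring carbon that has no bond to the ring oxygen. As drawn, from left to right, this step is a ring closure of an alpha-diazoimine to a 1,2,3-triazole. The atoms N5, C1, C3, N2 and N7 form an open chain, with N5 and N7 at its ends. The one bond that forms is N5-N7. N5-C1 and C3-N2 drop to single bonds, and C1-C3 gains double-bond character. The product `C[c:3]1[cH:1][n:5](-c2ccoc2)[n:7][n:2]1` has a new five-membered ring of three nitrogens and two carbons, and it carries no formal charges. N5 now bears the furan ring, C1 and N7. Gas phase, electronic energies, barriers from the minimum at the reactant end of the path; the geometries come from B3LYP-D3(BJ)/def2-SVP. At B3LYP-D3(BJ)/def2-SVP this step's barrier is 7.2 kcal/mol, at ωB97M-V/def2-TZVP 9.2 kcal/mol: a move by +2.0 kcal/mol. Computed alike, 39 steps of its class show a median move of +2.3 kcal/mol; between +2.0 kcal/mol and +2.3 kcal/mol fall eight of ten moves: this step lies at the lower edge of that span. For a next step computed alike expect the barrier at ωB97M-V/def2-TZVP within 0.3 kcal/mol of its barrier at B3LYP-D3(BJ)/def2-SVP plus the class's median: for eight of ten or more of the counted steps the allowance was enough. With nothing added this step's barriers at B3LYP-D3(BJ)/def2-SVP and at ωB97M-V/def2-TZVP lie 2.0 kcal/mol apart; the median puts the sum at 9.5 kcal/mol, a distance of 0.3 kcal/mol: within the allowance. This step is one of the 39 steps counted.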